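`Fc1cc(F)cc(/[CH:8]=[CH:4]/[CH2:7][B:6](Cl)Cl)c1>>Fc1cc(F)cc([C@H:8]([CH:4]=[CH2:7])[B:6](Cl)Cl)c1`

`N#CC/[CH:8]=[CH:4]/[CH2:7][B:6](Cl)Cl>>N#CC[C@H:8]([CH:4]=[CH2:7])[B:6](Cl)Cl`

Each of the two reactions drawn here, read from left to right, is a 1,3-borotropic shift of an allylboron compound.

Both reactions share one frame: a boron atom, B6, bearing two chlorine atoms, is bonded to the methylene carbon C7 of a chain made up of C7, C4 and C8, and C4 and C8 are joined by a double bond drawn trans. In the same step, the new bond B6-C8 forms and B6-C7 breaks. C4-C8 drops to a single bond and C7-C4 rises to a double bond. The two chlorine atoms remain on B6 as drawn. The one group that differs is bonded to C8. In the 3,5-difluorophenyl member, C8 carries a benzene ring through a ring carbon, with a fluorine atom at each of the two positions meta to that attachment. In the cyanomethyl member, C8 carries a methylene group that ends in a cyano group. This varied group stands directly on an atom at which a new bond forms, next to C4 and two bonds from C7. In each product, C8 holds hydrogen, the varied group, B6 and C4, while C4 and C7 make up a terminal vinyl group with C7 as its methylene end.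

The barriers are given at B3LYP-D3(BJ)/def2-SVP, in the gas phase, all of them; each structure is optimised at B3LYP-D3(BJ)/def2-SVP, and the harmonic frequencies are computed on it at the same level; no lower barrier is named where the two lie within 1.0 kcal/mol; for either member a barrier is the height above the reactant at its lowest located minimum; the zero-point-corrected energy is the electronic energy plus the zero-point energy of the harmonic vibrations.

In electronic energy, the 3,5-difluorophenyl member has a barrier of 26.2 kcal/mol and the cyanomethyl member one of 24.7 kcal/mol: the cyanomethyl member has the lower barrier, by 1.5 kcal/mol.

The 3,5-difluorophenyl member comes to a barrier of 25.7 kcal/mol in the zero-point-corrected energy, the cyanomethyl member to one of 24.7 kcal/mol; with 1.0 kcal/mol between the two, the barriers are too close to call.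

The change from electronic energy to the zero-point-corrected energy moves the 3,5-difluorophenyl member's barrier by -0.5 kcal/mol and the cyanomethyl member's by 0.0 kcal/mol; the cyanomethyl member's barrier less the 3,5-difluorophenyl member's makes a gap of -1.5 kcal/mol before the change and of -1.0 kcal/mol after, a move of 0.5 kcal/mol.

Taking the counted pairs of the class together, 130 pairs of 95 reactions, a gap moves by 0.3 kcal/mol in the median where a barrier moves by 0.5 kcal/mol (sizes alone), and by 0.6 kcal/mol or less in eight pairs of ten; among the 88 pairs with a called gap in electronic energy the order is the same in the zero-point-corrected energy for 72, the other way round for none and too close to call for 16; this pair is one of those counted.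

If a further pair of this class is in question, the gap in the zero-point-corrected energy is usually found within 0.6 kcal/mol of the gap in electronic energy; a single barrier moves further, though by less than twice as much: 0.5 kcal/mol in the median against 0.3 kcal/mol; the 0.6 kcal/mol comes from the spread of the gaps' moves and says nothing of the error of the harmonic treatment.

This pair's gap moves by 0.5 kcal/mol, within the allowance of 0.6 kcal/mol; the cyanomethyl member has the lower barrier in electronic energy; in the zero-point-corrected energy the two are too close to call.

How often such an estimate holds was counted on some computed cases of the class; for further cases it may hold less often.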